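`CC(=O)OC[C:2](=[O:1])[CH:9]=[C:3]=[O:10].[CH:4]#[CH:5]>>CC(=O)OC[c:2]1[o:1][cH:4][cH:5][c:3](=[O:10])[cH:9]1`

`Clc1cccc([C:2]([CH:9]=[C:3]=[O:10])=[O:1])c1.[CH:4]#[CH:5]>>Clc1cccc(-[c:2]2[cH:9][c:3](=[O:10])[cH:5][cH:4][o:1]2)c1`

Taken from left to right as drawn, each of the two reactions is a [4+2] cycloaddition of an alpha-oxoketene with an alkyne to a 4H-pyran-4-one.

The acetoxymethyl member and the 3-chlorophenyl member share one reacting frame. On the left-hand side of each stand two molecules. One is the alpha-oxoketene, in which the ketone carbon C2 carries O1 and is joined through C9 to the ketene carbon C3, which carries O10. The other is ethyne, with its carbons C4 and C5. On the right-hand side stands one molecule: a six-membered ring of O1, C2, C9, C3, C5 and C4, with O10 as the ketone oxygen on C3.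

Two bonds are new on the right-hand side: O1-C4 forms and C3-C5 forms, and these close the ring. No bond is lost outright. C2-C9 rises to a double bond, O1-C2 drops to a single bond, C9-C3 drops to a single bond and C4-C5 drops to a double bond.

The one group that is changed sits on C2, on both sides of the arrow: the acetoxymethyl group in the acetoxymethyl member, the 3-chlorophenyl group in the 3-chlorophenyl member. C2 is itself an atom whose bonds change. The ester part and the chlorine stand beyond the carbon attached to C2.

Reaction energies are ranked with their signs, the more negative being the lower, and not ranked at 1.0 kcal/mol or less apart; neither the level nor the medium changes: each number is a reaction energy at B3LYP-D3(BJ)/def2-SVP in the gas phase; for both members the reaction energy is taken between the separate, relaxed molecules of the two sides, right-hand side less left-hand side; the four numbers rest on the structures optimised at B3LYP-D3(BJ)/def2-SVP, on which the harmonic frequencies are computed at the same level; the zero-point-corrected energy of a molecule is its electronic energy together with what its harmonic vibrations hold at absolute zero.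

Taken in electronic energy, the reaction energy is -61.4 kcal/mol in the acetoxymethyl member's case and -64.3 kcal/mol in the 3-chlorophenyl member's; the two differ by 2.9 kcal/mol, with the 3-chlorophenyl member the lower.

The acetoxymethyl member's reaction energy in the zero-point-corrected energy amounts to -55.1 kcal/mol, the 3-chlorophenyl member's to -58.2 kcal/mol; the two differ by 3.1 kcal/mol, with the 3-chlorophenyl member the lower.

The 3-chlorophenyl member's reaction energy less the acetoxymethyl member's equals the energy of an exchange on paper, in which the 3-chlorophenyl member's reaction runs forwards and the acetoxymethyl member's backwards.

On going from electronic energy to the zero-point-corrected energy the reaction energy of the acetoxymethyl member shifts by +6.3 kcal/mol, the one of the 3-chlorophenyl member by +6.1 kcal/mol; the difference between the two changes by 0.2 kcal/mol, from -2.9 kcal/mol to -3.1 kcal/mol.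

For 335 counted pairs from 231 reactions of the class, by size, reaction energies shift by 5.6 kcal/mol in the median and differences change by 0.1 kcal/mol; eight in ten differences change by no more than 0.3 kcal/mol; 218 pairs can be ranked in electronic energy, and in the zero-point-corrected energy the ranking is unchanged in 215, reversed in none and lost, as too close, in 3; this pair was itself counted for the class.

In the case of one more pair from this class, no correction is applied: the difference in electronic energy is taken over in the zero-point-corrected energy, and eight times out of ten that misses by 0.3 kcal/mol or less; the lower member stays the lower in 215 of 218 pairs that can be ranked; a difference changes by 0.1 kcal/mol in the median, a reaction energy on its own shifts by 5.6 kcal/mol: at least twice as much; the 0.3 kcal/mol reflects how the differences scatter, not how accurate the harmonic treatment is.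

This pair's own difference changes by 0.2 kcal/mol between the two settings, within the rule's 0.3 kcal/mol; the 3-chlorophenyl member stays the lower member, in electronic energy and in the zero-point-corrected energy.

How often such an estimate holds was counted on some computed cases of the class; for further cases it may hold less often.

The electronic reaction energies are better taken from ωB97M-V/def2-TZVP, which on the same geometries gives -56.4 kcal/mol for the acetoxymethyl member and -57.0 kcal/mol for the 3-chlorophenyl member. By those values the two reaction energies are too close to rank. With zero-point energy, by the same corrections as above, they become -50.1 kcal/mol for the acetoxymethyl member and -50.9 kcal/mol for the 3-chlorophenyl member, so there the two reaction energies are too close to rank.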